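Start with the groups around the bond between the pyrazole and the chlorophenyl ring: the carboxamide on the pyrazole side, the chlorine on the phenyl side. The amide carries an ethyl chain to a methylpiperazine, and a difluorophenyl ring sits on the pyrazole nitrogen: `c1(F)cc(F)c(cc1)-n1[n:6][c:8]([c:9](C(=[O:2])NCCN2CCN(CC2)C)c1)-[c:7]1[cH:4]ccc[c:1]1[Cl:3]`. The moving part is C8-C7, the bond from pyrazole carbon to phenyl carbon. Both energies and geometries were obtained with OrbMol v2, which is a neural network potential. Along the path every bond stays in place, and the two ends are drawn alike. The step is a biaryl-type turn through the plane. Of the four atoms beside the axis, N6 is bare, C9 bears an acyl carbon, C4 bears a hydrogen and C1 bears a chlorine. In the flat form C9 lines up with C4, and N6 with C1. The passage with C9 facing C1 was not computed.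

The forecaster worked from the drawing and the motion alone. The chlorine and the amide both crowded the bond, and conjugation across it looked too weak to hold the rings flat, so the start was pictured as well twisted, though short of a right angle, because the pyrazole splayed its substituents outward. The chosen passage looked the easier one, with the chlorine sliding past a nitrogen that carried no hydrogen, at the cost of some repulsion with its lone pair, while H4 met the amide carbon on C9. The amide, the forecaster reasoned, could turn its plane away from H4, giving up some conjugation as it did. Conjugation regained in the flat form would repay a little of the cost, and as the chlorine never had to pass the amide, the barrier was forecast to stay modest. The piperazine tail and the difluorophenyl ring were judged too distant to matter.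

Now to the calculation, followed from the start through the saddle point to the end. The scale is gas-phase electronic energy, from the starting minimum. The path crosses a barrier of 5.0 kcal/mol. The path was followed from a single starting conformer. End minus start comes to 0.2 kcal/mol, and the two count as level. The potential imitates ωB97M-V with def2-TZVPD.

Turn next to the shape along the path. The twist about C8-C7 passes from about 75° through 2° at the saddle to about 65°. The guess for the twist at the start, 60°, lay about 15° too narrow. At the transition state the torsion C9-C8-C7-C1 comes to -177°. C8-C7 stays at 1.48 Å throughout. The angle C9-C8-C7 reads 130° at the saddle point, against 128° at the start and 129° at the end.

The contacts on each edge come next. On the edge where C9 faces C4, the closest contact at the transition state is O2···H4 at 2.13 Å. Where N6 passes C1, N6···Cl3 closes to 2.87 Å in the transition state.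

Last, hold the forecast up against the energy. On the barrier the forecaster named 7.0 kcal/mol, which is 2.0 kcal/mol too high.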